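`[CH:6]#[N+:4][CH2-:8].O=C(c1ccco1)[CH:3]=[CH2:1]`

Bonds to make: C6-C1 and C8-C3, two new carbon-carbon bonds, and with them C1-C3 drops to a single bond. Nothing has to break outright: every atom-to-atom link drawn in the two starting molecules is still there in the product. The whole change in one line: `[CH:6]#[N+:4][CH2-:8].O=C(c1ccco1)[CH:3]=[CH2:1]>>O=C(c1ccco1)[C@H:3]1[CH2:8][N:4]=[CH:6][CH2:1]1`.

One molecule is `[CH:6]#[N+:4][CH2-:8]`, a chain of three heavy atoms with nothing on it but hydrogens. C6 is the end with one hydrogen and a triple bond to N4. N4 stands in the middle and has the formal plus charge. C8 is the other end, a methylene carbon with the formal minus charge, singly bonded to N4.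

The other molecule is the vinyl ketone `O=C(c1ccco1)[CH:3]=[CH2:1]`. Its double bond runs between C1, a plain terminal methylene, and C3, which has one hydrogen and the carbonyl carbon on it. That carbonyl carbon is bonded on its other side to a furan ring, at the ring carbon next to the ring oxygen. So the one substituent on the reacting pair sits on C3, and C1 has only hydrogens.

The product is `O=C(c1ccco1)[C@H:3]1[CH2:8][N:4]=[CH:6][CH2:1]1`, a five-membered ring of four carbons and one nitrogen. Walking round it: C3, C8, N4, C6, C1, and back to C3. Note for later: three ring atoms come from the one molecule and two from the other. N4 now has a double bond to C6 and a single bond to C8, and neither of these atoms has a formal charge any more. C6 still has its one hydrogen, and C8 and C1 are ring methylenes. The ketone with its furan ends up on C3, outside the ring, and C3 is now a stereocentre, drawn with one configuration.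

A card of this reaction's class is counted over 30 reactions that we have computed ourselves, each with a path that joins its two ends; each is, as drawn, a 1,3-dipolar cycloaddition of a nitrile ylide to an alkene; all of them are computed here along the path that bonds the substituted carbon of the alkene to the ylide carbon of the dipole, and pair a nitrile ylide with a 1,1-disubstituted alkene or a monosubstituted alkene. The level is ωB97M-V/def2-TZVP//B3LYP-D3(BJ)/def2-SVP in the gas phase, the energies are electronic, and a barrier counts from the separated molecules. The card's median barrier is 5.5 kcal/mol, and eight of ten of its barriers lie between -1.1 kcal/mol and 11.5 kcal/mol. Tried on its own members, each left out in turn, the median of the others misses the calculated barrier by 4.8 kcal/mol on the mean; 17% of these estimates lie within two kcal/mol. For this reaction the estimate, the median of the other members, is 6.0 kcal/mol. Its calculated barrier is -1.5 kcal/mol. This barrier lies under the lower end of the span in which eight of ten of the card's barriers lie. At 7.5 kcal/mol too high, the estimate's miss is larger than the card's mean error of 4.8 kcal/mol. At the saddle point, C6-C1 measures 2.30 Å to 2.39 Å in eight of ten of the card's reactions, 2.34 Å by the card's estimate and 2.32 Å in the calculation; C8-C3 measures 2.47 Å to 2.79 Å in eight of ten of the card's reactions, 2.57 Å by the card's estimate and 2.77 Å in the calculation. The saddle point is early, judged by how far the bond changes have come.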